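The forecaster could see two drawn reactants, the product, the list of changing bonds and the level of the calculation; it could see no number. The reactants are `CC=[C:8]=[NH:1]` and `[H][H]`, and the product is `C/C=[CH:8]\[NH2:1]`. As drawn, C8 carries a double bond to N1 and a second double bond to the neighbouring carbon, which bears the methyl group. In the product N1 and C8 each bear one hydrogen atom of the dihydrogen molecule. Two bonds to hydrogen are new, one bond is lost, and the four reacting atoms N1, C8, Ha and Hb make up a ring of four at the saddle point.

The forecaster reasoned that a four-centre addition of dihydrogen should be costly, since the bond between the two hydrogen atoms would have to stretch before either new bond could give much back. It expected some relief from a polarised arrangement, in which C8 would take up Ha with hydride-like character while the lone pair on N1 would draw Hb over with proton-like character. The forecaster thought that this push and pull would bring the barrier below that of a symmetric alkene, though it would remain a costly step. On the geometry, the forecaster expected C8-Ha to be the longer of the two new bonds, since carbon was thought to be the softer centre, and it expected N1-Hb to be somewhat shorter. The forecaster judged that new bonds short of their final lengths beside a largely broken dihydrogen should place the transition state in the middle.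

For the geometry of the saddle point the calculation gives 1.87 Å for C8-Ha and 1.17 Å for N1-Hb and 1.24 Å for Hb-Ha at the transition state. A word on terms comes next: by bond order is meant the Wiberg bond order in the IAO basis, by charge the IAO charge, at B3LYP-D3(BJ)/def2-SVP on the data set's geometries. The four-membered ring then shows a C8-Ha bond order of 0.24 at the transition state, an N1-Hb bond order of 0.55 and an Hb-Ha bond order of 0.27. On the two new bonds: at the transition state, C8-Ha is less advanced than N1-Hb. On how polarised the dihydrogen is there, the calculation gives a charge of -0.36 e on Ha at the transition state and a charge of 0.24 e on Hb. Across the three bonds to hydrogen, on average the three forming and breaking bonds stand at 53% of their change in bond order.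

The question of height needs a convention: what follows is electronic energy at B3LYP-D3/TZVP in the gas phase wherever nothing else is named, with each barrier counted from the separate reactants, each as the data set optimised it on its own. The RGD1 data set gives the energies, at B3LYP-D3/TZVP; ours, on the set's geometries, are the bond orders and charges, at B3LYP-D3(BJ)/def2-SVP; the set assigned the saddle point to this reaction with a trained classifier, and it reports no path followed from it at a DFT level. For the addition the calculation gives a barrier of 70.6 kcal/mol in electronic energy at B3LYP-D3/TZVP in the gas phase (above the separate reactants, each as the data set optimised it on its own). Between the two sides it gives a reaction energy in electronic energy at B3LYP-D3/TZVP in the gas phase (between the molecules of the two sides, each as the data set optimised it on its own) that comes to -37.6 kcal/mol. For the back reaction it gives a reverse barrier in electronic energy at B3LYP-D3/TZVP in the gas phase (above the product as the data set optimised it on its own) that comes to 108.2 kcal/mol.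

The verdicts come item by item. On the height: the blind forecast of 58.0 kcal/mol for the barrier in electronic energy at B3LYP-D3/TZVP in the gas phase (above the separate reactants, each as the data set optimised it on its own) lies 12.6 kcal/mol under the calculated value. On the bond to carbon: the blind forecast of 1.45 Å for C8-Ha at the transition state is 0.42 Å shorter than the calculated value. On the bond to nitrogen: the forecast of 1.35 Å for N1-Hb is 0.18 Å longer than the calculated value. On the position of the saddle point: the blind forecast that the transition state would be central holds: the transition state is central.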